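Amide and ketone groups sit on the reacting atoms of one molecule, and hydrogen alone sits on those of the other, in the step `[CH2:3]=[CH2:5].NC(=O)[C:9](=O)[C:1](N)=O>>NC(=O)[C:9](=O)[CH2:5][CH2:3][C:1](N)=O`. By its class are meant the steps of two public data sets, computed anew, that share its pattern of bonds formed, broken and changed in order between the same elements.

Ethene, `[CH2:3]=[CH2:5]`, is the simple partner: C3 and C5 are two methylene ends joined by a double bond, and each carries two hydrogens and nothing else. The other molecule, `NC(=O)[C:9](=O)[C:1](N)=O`, is a chain of three carbonyl carbons, with an amide group at each end and a ketone in the middle. C9 is the ketone carbon; it bears its oxygen, the carbon of one amide group, and C1. C1 is the carbonyl carbon of the second amide group; it bears its oxygen, an amino group, and C9. The reacting bond of this molecule therefore links a ketone carbon directly to an amide carbon. The amide group on C9 that carries no label has no bond that changes, and the three carbonyl oxygens and two amino groups stand as drawn on both sides of the reaction.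

Four bonds are involved in the same step. C1-C9 breaks, and the ketone carbon and the amide carbon part. C5-C9 forms, and C3-C1 forms. C5-C3 drops to a single bond. At the saddle point the reacting atoms form a ring of four atoms. The product, `NC(=O)[C:9](=O)[CH2:5][CH2:3][C:1](N)=O`, is an open chain of five carbons: C9 is still a ketone carbon and now bears C5, C1 is still an amide carbon and now bears C3, and the two new methylene groups link them.

The geometries come from B3LYP-D3(BJ)/def2-SVP; the barriers, electronic energies in the gas phase, count from the separated molecules. This step's barrier reads 49.0 kcal/mol at M06-2X/def2-TZVP and 51.2 kcal/mol at ωB97M-V/def2-TZVP, a move by +2.2 kcal/mol. That move has a median of +0.1 kcal/mol in its class (189 steps computed alike) and runs from -1.0 kcal/mol to +1.5 kcal/mol in eight of ten: this step lies over the upper end of that span. Between M06-2X/def2-TZVP and ωB97M-V/def2-TZVP the class's median move is small, +0.1 kcal/mol: on a next step of this class computed alike it is the allowance that counts: 1.4 kcal/mol around the barrier at M06-2X/def2-TZVP with the median added, as in eight of ten or more of these steps. This step's own sum, 49.1 kcal/mol, misses its barrier at ωB97M-V/def2-TZVP by 2.1 kcal/mol: more than the allowance; without the median added the miss is 2.2 kcal/mol; this step is itself among the 189 steps counted.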